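A sceptic starts with what the drawing alone can vouch for. The step as drawn is `C/[CH:9]=[N+:5](/C)[O-:8].CCOC[C:4]#[CH:2]>>CCOC[C:4]1=[CH:2][C@@H:9](C)[N:5](C)[O:8]1`. On the left, C9 carries a methyl group and one hydrogen and is double-bonded to N5. N5 carries a second methyl group and O8, with a formal positive charge on N5 and a formal negative charge on O8. In the other molecule, C2 is the terminal carbon with its hydrogen, and C4 carries the ethoxymethyl group. What has to change? C9-C2 forms and O8-C4 forms, closing a five-membered ring in the drawn product. C9-N5 drops to a single bond, and C2-C4 is drawn triple on the left and double on the right.

The step drawn here, read from left to right, is a 1,3-dipolar cycloaddition of a nitrone to an alkyne.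

The drawing gives no energy. The calculation optimised the saddle point and the minima on both sides at B3LYP-D3(BJ)/def2-SVP. At that saddle point the reacting atoms form a ring of five atoms. Every other level here is a single point on those structures. So what has to be known? How high is the barrier at the level that found the structures, what do the other levels give, and how far apart do the numbers stand?

The setting, unless another is named: electronic energy, B3LYP-D3(BJ)/def2-SVP, the gas phase; a barrier is measured from the separated molecules.

The starting figure from the calculation is a barrier in electronic energy above the separated molecules at B3LYP-D3(BJ)/def2-SVP in the gas phase that comes to 8.1 kcal/mol. Now the structures stay as they are and only the level is exchanged. The first single point yields a barrier in electronic energy above the separated molecules at B3LYP/def2-SVP//B3LYP-D3(BJ)/def2-SVP in the gas phase that comes to 15.5 kcal/mol. A further one brings a barrier in electronic energy above the separated molecules at ωB97X-D/def2-SVP//B3LYP-D3(BJ)/def2-SVP in the gas phase that comes to 10.8 kcal/mol. The remaining one delivers a barrier in electronic energy above the separated molecules at M06-2X/6-31G(d)//B3LYP-D3(BJ)/def2-SVP in the gas phase that comes to 9.5 kcal/mol.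

What of the two ends of the step, the reactants and the product? For these the calculation arrives at a reaction energy in electronic energy between the separate, relaxed molecules of the two sides at B3LYP-D3(BJ)/def2-SVP in the gas phase that comes to -49.5 kcal/mol. Beside it stands a reaction energy in electronic energy between the separate, relaxed molecules of the two sides at B3LYP/def2-SVP//B3LYP-D3(BJ)/def2-SVP in the gas phase that comes to -42.9 kcal/mol. Next comes a reaction energy in electronic energy between the separate, relaxed molecules of the two sides at ωB97X-D/def2-SVP//B3LYP-D3(BJ)/def2-SVP in the gas phase that comes to -54.7 kcal/mol. The remaining value is a reaction energy in electronic energy between the separate, relaxed molecules of the two sides at M06-2X/6-31G(d)//B3LYP-D3(BJ)/def2-SVP in the gas phase that comes to -55.8 kcal/mol.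

How far does each barrier stand from the one at the level of the geometry? The dispersion term comes up for inspection now: at B3LYP-D3(BJ)/def2-SVP, in electronic energy, the D3(BJ) dispersion term lowers the barrier, counted from the separated molecules, by 7.4 kcal/mol. The two remaining levels are taken in the same sequence. For the first of them, set against B3LYP-D3(BJ)/def2-SVP, ωB97X-D/def2-SVP//B3LYP-D3(BJ)/def2-SVP raises the barrier, counted from the separated molecules, by 2.7 kcal/mol, both in electronic energy in the gas phase. For the second, set against B3LYP-D3(BJ)/def2-SVP, M06-2X/6-31G(d)//B3LYP-D3(BJ)/def2-SVP raises the barrier, counted from the separated molecules, by 1.4 kcal/mol, both in electronic energy in the gas phase. Outside that comparison, ωB97M-V/def2-TZVP, which benchmarks usually find more accurate, gives this step a barrier of 13.5 kcal/mol and a reaction energy of -49.5 kcal/mol on the same geometries.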